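In the diene `[CH2:9]=[CH:4]/[CH:7]=[CH:2]/Br` a bromine sits on the terminal carbon C2, while the other terminus, C9, is an unsubstituted methylene end. In the partner `CC(=O)/[CH:3]=[CH:6]/Cl` the acetyl group stands on C3 and a chlorine on C6. The labelled reaction is `Br/[CH:2]=[CH:7]/[CH:4]=[CH2:9].CC(=O)/[CH:3]=[CH:6]/Cl>>CC(=O)[C@H:3]1[CH2:9][CH:4]=[CH:7][C@H:2](Br)[C@@H:6]1Cl`. Two bonds form, C9-C3 and C2-C6, and a six-membered carbocycle results in which C2, C6 and C3 are stereocentres. C4-C7 rises to a double bond, whereas C9-C4, C7-C2 and C3-C6 each drop to a single bond. The second new bond joins the two carbons that carry a halogen.

The forecaster reasoned that the acetyl group should draw electron density out of the alkene. It reasoned that the lone pairs of the chlorine would blunt this effect, and that the bromine would do next to nothing to enrich the diene. The forecaster expected the two halogens to be pushed toward one another as their carbons join, which should cost energy. From this it expected a barrier above that of an unsubstituted diene with a simple enone. For the reaction energy the forecaster reasoned that the exchange of two pi bonds for two sigma bonds should release much energy. It thought that the three neighbouring substituents of the product and the conjugation lost in both partners would trim that release.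

A convention comes before any energy: what follows is electronic energy at ωB97M-V/def2-TZVP on geometries from B3LYP-D3(BJ)/def2-SVP in the gas phase wherever nothing else is named, with each barrier counted from the separated molecules. For the exo saddle point, a ring of six reacting atoms, the calculation finds a 17.5 kcal/mol barrier in electronic energy above the separated molecules at ωB97M-V/def2-TZVP//B3LYP-D3(BJ)/def2-SVP in the gas phase. The blind forecast of 21.0 kcal/mol for the barrier in electronic energy above the separated molecules at ωB97M-V/def2-TZVP//B3LYP-D3(BJ)/def2-SVP in the gas phase came out 3.5 kcal/mol too high. The product side is described by a reaction energy in electronic energy between the separate, relaxed molecules of the two sides at ωB97M-V/def2-TZVP//B3LYP-D3(BJ)/def2-SVP in the gas phase that comes to -48.2 kcal/mol. On this quantity, the blind forecast of -30.0 kcal/mol for the reaction energy in electronic energy between the separate, relaxed molecules of the two sides at ωB97M-V/def2-TZVP//B3LYP-D3(BJ)/def2-SVP in the gas phase came out 18.2 kcal/mol too high.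

The same saddle point can be counted from another zero. With the two partners already associated, the computed value is a 20.3 kcal/mol barrier in electronic energy above the complex of the two partners at ωB97M-V/def2-TZVP//B3LYP-D3(BJ)/def2-SVP in the gas phase. At the level of the geometry itself, counted from the complex of the two partners the barrier in electronic energy at B3LYP-D3(BJ)/def2-SVP in the gas phase is 5.0 kcal/mol higher than counted from the separated molecules. Keep basis-set superposition in mind: with a double-zeta basis, partners that sit close use each other's basis functions, so the complex and the saddle point both come out a few kcal/mol too low relative to the separated molecules.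

The remaining variable is the level applied to fixed geometries: the barrier in electronic energy above the separated molecules in the gas phase, always with the saddle point and the minima on both sides as optimised at B3LYP-D3(BJ)/def2-SVP, comes to 11.2 kcal/mol at B3LYP-D3(BJ)/def2-SVP, 15.0 kcal/mol at B3LYP-D3(BJ)/def2-TZVP, 20.1 kcal/mol at ωB97X-D/def2-TZVP and 17.5 kcal/mol at ωB97M-V/def2-TZVP. Against the geometry's own level, in electronic energy in the gas phase, the change from B3LYP-D3(BJ)/def2-SVP to B3LYP-D3(BJ)/def2-TZVP//B3LYP-D3(BJ)/def2-SVP raises the barrier, counted from the separated molecules, by 3.8 kcal/mol. For the range-separated alternative, in electronic energy in the gas phase, the change from B3LYP-D3(BJ)/def2-SVP to ωB97X-D/def2-TZVP//B3LYP-D3(BJ)/def2-SVP raises the barrier, counted from the separated molecules, by 8.9 kcal/mol.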